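`CC(=O)CC[C:9](C)([CH3:3])[Se@@:8](C)=[O:1]`

The bonds H3-O1, H3-C3 and C9-Se8 are the ones at stake in `CC(=O)CC[C:9](C)([CH3:3])[Se@@:8](C)=[O:1]>>CC(=O)CC[C:9](C)=[CH2:3].C[Se:8][OH:1]`.

As drawn, from left to right, this step is a selenoxide syn elimination.

Which of these bonds form and which break? H3-O1 forms, and H3-C3 and C9-Se8 break.

What sits at the reacting atoms in the reactant? The reactant `CC(=O)CC[C:9](C)([CH3:3])[Se@@:8](C)=[O:1]` is a selenoxide. Se8 bears a methyl group, a doubly bonded O1, and C9. C9 is a quaternary carbon: it bears Se8, C3, a further methyl group, and a chain of two methylene groups capped by an acetyl group. C3 is itself a methyl carbon, and H3 is one of its three hydrogens.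

What is new in the products? Two molecules stand on the right, the ketone `[CH2:3]=[C:9](C)CCC(C)=O` and the selenium compound `C[Se:8][OH:1]`. C3-C9 rises to a double bond, and C3 is now a methylene end. Se8 now bears its methyl group and a single bond to O1, and O1 bears the former H3.

The two barriers told here count from the reactant at its lowest located minimum; in this class one molecule passes through the saddle point; all at B3LYP-D3(BJ)/def2-SVP in the gas phase, the geometries and harmonic frequencies too.

At absolute zero the vibrations still hold energy, the zero-point energy; its change up to the saddle point corrects the electronic barrier.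

This step's correction, -3.3 kcal/mol, is the barrier with zero-point energy, 15.9 kcal/mol, less the electronic barrier, 19.2 kcal/mol.

With 158 of the class's steps counted the median correction is -3.6 kcal/mol; four in five range from -3.9 kcal/mol to -3.1 kcal/mol; the step told here lies inside that range.

The rule to carry over: electronic barrier less 3.6 kcal/mol gives the barrier with zero-point energy, within 0.5 kcal/mol for at least four in five counted steps.

19.2 kcal/mol less 3.6 kcal/mol leaves 15.6 kcal/mol; computed: 15.9 kcal/mol; the gap, 0.3 kcal/mol, lies inside the margin. With the geometries unchanged, a better level, ωB97M-V/def2-TZVP, gives this step an electronic barrier of 28.1 kcal/mol.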